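`CC(C)/[CH:9]=[S+:1]/[O-:4].C/[CH:3]=[CH:8]/C(F)(F)F`

The bonds to be made are C9-C8 and O4-C3, and no bond has to be broken outright, in this reaction: `CC(C)/[CH:9]=[S+:1]/[O-:4].C/[CH:3]=[CH:8]/C(F)(F)F>>CC(C)[C@H:9]1[S:1][O:4][C@@H:3](C)[C@@H:8]1C(F)(F)F`.

The step drawn here, read from left to right, is a 1,3-dipolar cycloaddition of a sulfine (a thiocarbonyl oxide) to an alkene.

This sulfine has two forms, and this step starts from the one with the larger group on carbon across from the oxygen; its barrier and reaction energy count from that form alone.

What does each molecule bring? The sulfine is `CC(C)/[CH:9]=[S+:1]/[O-:4]`. Its C9 carries one hydrogen and an isopropyl group and is double-bonded to S1, which bears a formal positive charge. S1 is singly bonded to O4, which bears a formal negative charge. The alkene is `C/[CH:3]=[CH:8]/C(F)(F)F`. Its double bond is C8-C3, with a trifluoromethyl group and one hydrogen on C8, and a methyl group and one hydrogen on C3.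

Which end meets which? The two ends of the sulfine are C9 and O4. C9 takes C8, the trifluoromethyl end of the alkene, and O4 takes C3, the methyl end.

What becomes of the double bonds? C9-S1 drops to a single bond, and C8-C3 drops to a single bond.

What is new in the product, `CC(C)[C@H:9]1[S:1][O:4][C@@H:3](C)[C@@H:8]1C(F)(F)F`? It has a ring of five atoms, closed by the two new bonds. C9, C3 and C8 are now saturated ring carbons, each a stereocentre as drawn, and S1 and O4 carry no formal charge.

Measured from the separated molecules, the two barriers share one level, B3LYP-D3(BJ)/def2-SVP in the gas phase, which also gave geometries and harmonic frequencies; in this class two molecules meet at the saddle point.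

To the electronic barrier is added the change in zero-point energy, the energy that a molecule's vibrations keep even at absolute zero.

This step has an electronic barrier of 5.8 kcal/mol; with zero-point energy it stands at 7.2 kcal/mol: a correction of +1.4 kcal/mol.

491 steps counted for the class: a median correction of +1.5 kcal/mol, four in five between +1.3 kcal/mol and +1.8 kcal/mol; this step's correction lies inside that range.

Adding 1.5 kcal/mol to the electronic barrier of each of these steps gave the one with zero-point energy to within 0.3 kcal/mol in at least four cases in five: the margin to keep.

Applied here the rule yields 7.3 kcal/mol, the calculation 7.2 kcal/mol; that leaves 0.1 kcal/mol, which is inside the margin. A basis as small as def2-SVP describes oxidised sulfur poorly. On the same geometries the more reliable ωB97M-V/def2-TZVP gives this step an electronic barrier of 17.6 kcal/mol.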